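`C[C:3](C)=[CH2:7].ON1[O:4][CH:5]1[OH:2]`

At the saddle point the reacting atoms C3, O4, C5, O2, H2 and C7 form a ring of six, and every bond that changes in this step lies in that ring. The two partners are the alkene `C=C(C)C`, labelled `C[C:3](C)=[CH2:7]`, and the three-membered heterocycle `OC1ON1O`, labelled `ON1[O:4][CH:5]1[OH:2]`. In the heterocycle, C5 is a ring carbon bonded to the ring oxygen O4 and to the ring nitrogen, and it carries a hydroxyl group made of O2 and H2. In the alkene, C3 bears two methyl groups and C7 is the methylene end.

Reading the product `C[C:3](C)([CH3:7])[O:4]N(O)[CH:5]=[O:2]` against these structures gives the bookkeeping. C7-H2 forms and C3-O4 forms, which joins the two molecules and turns the methylene end into a third methyl group on C3. O2-H2 breaks, and C5-O4 breaks, which opens the small ring while O4 stays on nitrogen. C5-O2 rises to a double bond, leaving a formyl group on nitrogen, and C3-C7 drops to a single bond. Two bonds are made, two are broken and two change order, all in the same step.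

What the drawn structures leave open is the height of the barrier, and a second matter that is the real subject of this case: how much does that height move when the level of theory is changed while the structures are kept? The saddle point and the minima on both sides were optimised at B3LYP-D3(BJ)/def2-SVP; every other level enters as a single point on those structures. On the convention, barriers are counted from the separated molecules; unless something else is named they are given in electronic energy, in the gas phase, at B3LYP-D3(BJ)/def2-SVP.

For the geometry's own level the calculation gives a barrier of 27.2 kcal/mol in electronic energy above the separated molecules at B3LYP-D3(BJ)/def2-SVP in the gas phase. The neighbouring level in name gives a barrier of 33.1 kcal/mol in electronic energy above the separated molecules at B3LYP/def2-SVP//B3LYP-D3(BJ)/def2-SVP in the gas phase, and going from B3LYP-D3(BJ)/def2-SVP to B3LYP/def2-SVP//B3LYP-D3(BJ)/def2-SVP, in electronic energy in the gas phase, raises the barrier, counted from the separated molecules, by 5.9 kcal/mol. Next in the series, the calculation gives a barrier of 37.8 kcal/mol in electronic energy above the separated molecules at M06-2X/def2-TZVP//B3LYP-D3(BJ)/def2-SVP in the gas phase; here going from B3LYP-D3(BJ)/def2-SVP to M06-2X/def2-TZVP//B3LYP-D3(BJ)/def2-SVP, in electronic energy in the gas phase, raises the barrier, counted from the separated molecules, by 10.6 kcal/mol. The remaining level yields a barrier of 34.5 kcal/mol in electronic energy above the separated molecules at ωB97M-V/def2-TZVP//B3LYP-D3(BJ)/def2-SVP in the gas phase, and going from B3LYP-D3(BJ)/def2-SVP to ωB97M-V/def2-TZVP//B3LYP-D3(BJ)/def2-SVP, in electronic energy in the gas phase, raises the barrier, counted from the separated molecules, by 7.2 kcal/mol.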